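`F[C:9](=[CH2:3])[CH:6]=[O:8].C1CO[CH:5]=[CH:7]C1>>F[C:9]1=[CH:6][O:8][C@H:7]2CCCO[C@H:5]2[CH2:3]1`

`Cl[C:9](=[CH2:3])[CH:6]=[O:8].C1CO[CH:5]=[CH:7]C1>>Cl[C:9]1=[CH:6][O:8][C@H:7]2CCCO[C@H:5]2[CH2:3]1`

The pair shown is made of two reactions of a single class: from left to right as drawn, a hetero-Diels-Alder reaction of a heterodiene with an alkene each time.

What stays the same in the fluoro member and the chloro member: the left-hand side holds the same cyclic partner, a six-membered ring with one ring oxygen and a double bond between C5 and C7, with C5 attached to that oxygen. Beside it stands an open chain of four atoms: a methylene end C3 doubly bonded to C9, C9 singly bonded to C6, and C6 doubly bonded to O8. The right-hand side is one molecule in each member, with two six-membered rings sharing C5-C7. Two bonds form, C3-C5 and O8-C7, and they close the new ring of C3, C9, C6, O8, C7 and C5. Each of C3-C9, C6-O8 and C5-C7 drops to a single bond, and C9-C6 rises to a double bond. The changed group is the halogen: fluorine in the fluoro member, chlorine in the chloro member. On the left-hand side it sits on C9, the carbon double-bonded to C3. On the right-hand side it sits on C9 again, now double-bonded to C6. On both sides it stands directly on an atom whose bonds change, one bond from C3, an end of the new C3-C5 bond.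

Lower means more negative or less positive, and a lower member is named only where the two differ by more than 1.0 kcal/mol; the four numbers rest on the structures optimised in the gas phase; one definition serves both members: right-hand side less left-hand side, taken between the separate, relaxed molecules of the two sides; the level B3LYP-D3(BJ)/def2-SVP and electronic energy are common to the four reaction energies.

In the gas phase the reaction energy of the fluoro member is -26.3 kcal/mol and that of the chloro member -31.3 kcal/mol; the two differ by 5.0 kcal/mol, with the chloro member the lower.

The fluoro member has a reaction energy of -25.7 kcal/mol in a conductor-like polarizable continuum model of toluene, the chloro member one of -30.7 kcal/mol: a difference of 5.0 kcal/mol, and the chloro member lies lower.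

The difference, the chloro member's reaction energy less the fluoro member's, is what a formal exchange would cost or give: the chloro member's reaction forwards together with the fluoro member's backwards.

Putting the conductor-like model of toluene in place of the gas phase shifts the fluoro member's reaction energy by +0.6 kcal/mol and the chloro member's by +0.6 kcal/mol: the difference stays at -5.0 kcal/mol, the same to the tenth.

From 141 reactions of this class 112 pairs were formed and counted: by size, reaction energies shift by 1.4 kcal/mol in the median and differences change by 0.3 kcal/mol; eight in ten differences change by no more than 0.7 kcal/mol; ranking is possible in the gas phase for 76 pairs: in the conductor-like model of toluene the ranking comes out the same in 74, opposite in none, too close to call in 2; that count includes this pair.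

In the case of one more pair from this class, take the difference in the conductor-like model of toluene to be its value in the gas phase: within 0.7 kcal/mol of that value eight times out of ten; of the 76 ranked pairs the ranking survives in 74; one reaction energy alone shifts by 1.4 kcal/mol in the median, at least double the 0.3 kcal/mol of a difference; the accuracy of the continuum model is not what these counts test.

In this pair the difference is the same to the tenth at both settings, within the rule's 0.7 kcal/mol; the ranking is the same both times: the chloro member lies lower in the gas phase and in the conductor-like model of toluene.

How often such an estimate holds was counted on some computed cases of the class; for further cases it may hold less often.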